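Let us put the two partners side by side on the board, with every bond still as drawn. On the left stands `CC(C)(C)/[CH:9]=[N+:4](/C)[O-:3]`: C9 bears a hydrogen and the tert-butyl group and is double-bonded to N4, N4 bears a methyl group and a formal positive charge, and O3 sits on N4 with a formal negative charge. On the right stands `C[C:5]#[CH:1]`: C1 is the end of the triple bond that bears hydrogen, C5 the end that bears the methyl group. The product we are heading for is `CC(C)(C)[C@H:9]1[N:4](C)[O:3][C:5](C)=[CH:1]1`.

We read the bookkeeping off these drawings. C9-C1 forms. O3-C5 forms. C9-N4 drops to a single bond, and C1-C5, drawn triple at the start, is drawn double in the ring. The reacting atoms C9, N4, O3, C5 and C1 make up a ring of five atoms, and these same five atoms are the ring of the product.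

Now we write our questions in the corner of the board. Where do the atoms of the two new bonds stand at the reactant end of the path, and what is the energy there? How high is the top? Where on the path does the top lie? Does the path pass through anything on its way, or does it run straight through? And where do the two new bonds stand at the product end?

Two conventions go up next to the questions. For the energies, barriers are counted from the complex of the two partners; unless something else is named they are given in electronic energy, in the gas phase, at B3LYP-D3(BJ)/def2-SVP. For the bonds, by bond order is meant the Wiberg bond order in the IAO basis.

We begin at the reactant end and look at the two gaps, from C9 across to C1 and from O3 across to C5. The calculation gives that at 1% of the stretch of the path in which the bonds change the electronic energy at B3LYP-D3(BJ)/def2-SVP in the gas phase is 11.0 kcal/mol above the complex of the two partners, with C9-C1 at 2.65 Å (bond order 0.06), O3-C5 at 2.59 Å (0.05).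

Next we ask for the top of the path. For the climb the calculation gives a barrier of 19.1 kcal/mol in electronic energy above the complex of the two partners at B3LYP-D3(BJ)/def2-SVP in the gas phase. On the same geometries a second functional gives a barrier of 22.8 kcal/mol in electronic energy above the complex of the two partners at M06-2X/def2-TZVP//B3LYP-D3(BJ)/def2-SVP in the gas phase.

Where does this top lie? According to the calculation, the transition state comes at 37% of the stretch of the path in which the bonds change. In addition, judged by how far the bond changes have come, the transition state is early.

What of the course of the path as a whole? Here the calculation finds that the path runs in one stage.

For each of the two new bonds we can also mark a place on the path. By the calculation, C9-C1 is half changed at 49% of the stretch of the path in which the bonds change, and O3-C5 is half changed at 59% of that stretch.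

What remains is the product end. There we look at the same two contacts again, now as ring bonds, and at the energy that goes with them. The calculation gives that at 98% of the stretch of the path in which the bonds change the electronic energy at B3LYP-D3(BJ)/def2-SVP in the gas phase is -34.0 kcal/mol above the complex of the two partners, with C9-C1 at 1.57 Å (bond order 0.97), O3-C5 at 1.46 Å (0.96).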